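Start with what sits at the reacting atoms in `[CH:2]#[N+:7][NH-:1].CN(c1ccccc1)[C:9]#[N:5]>>CN(c1ccccc1)[c:9]1[nH:1][n:7][cH:2][n:5]1`. The step drawn here, read from left to right, is a 1,3-dipolar cycloaddition of a nitrile imine to a nitrile. In the nitrile imine `[CH:2]#[N+:7][NH-:1]`, C2 carries one hydrogen and a triple bond to N7, N7 carries the formal positive charge and a single bond to N1, and N1 carries one hydrogen and the formal negative charge. The nitrile `CN([C:9]#[N:5])c1ccccc1` is a cyanamide: C9 has a triple bond to N5, and its one other neighbour is a nitrogen that bears a methyl group and a phenyl group. N5 is the bare end of that cyano group, with nothing on it beyond C9. Two bonds form: C2-N5 joins the carbon end of the nitrile imine to the cyano nitrogen, and N1-C9 joins the nitrogen end of the nitrile imine to the cyano carbon. The triple bonds C2-N7 and N5-C9 of the reactants stand as double bonds in the product, a five-membered ring of C9, N1, N7, C2 and N5. In that ring C2 and N1 each bear a hydrogen, C9 bears the amino nitrogen, and the formal charges are gone. The two barriers told here count from the separated molecules; in this class two molecules meet at the saddle point; all at B3LYP-D3(BJ)/def2-SVP in the gas phase, the geometries and harmonic frequencies too. A barrier with zero-point energy is the electronic barrier plus the change in the energy that vibrations retain at absolute zero. A correction of +1.2 kcal/mol leads from this step's barrier of 6.7 kcal/mol in electronic energy to 7.9 kcal/mol with zero-point energy. 39 steps counted for the class: a median correction of +0.8 kcal/mol, four in five between +0.5 kcal/mol and +1.3 kcal/mol; this step's correction lies inside that range. For a further step of the class: its electronic barrier plus 0.8 kcal/mol, margin 0.5 kcal/mol: enough in at least four of five counted steps. Applied here the rule yields 7.5 kcal/mol, the calculation 7.9 kcal/mol; that leaves 0.4 kcal/mol, which is inside the margin.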